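Which bonds have to be made and broken, named by their atom labels, in `CCO[CH2:1][C:7][N:9](C)C>>CCO/[CH:1]=[CH:7]\[N:9](C)C`? As drawn, from left to right, this step is a 1,2-shift of hydrogen in a singlet carbene. The bond to be made is H1-C7 and the bond to be broken is H1-C1. On the left stands one molecule, a carbene: C7 is its carbene carbon, drawn with no hydrogen, and C1 beside it carries H1 and one further hydrogen. An ethoxy group sits on C1 through its oxygen, and a dimethylamino group sits on C7 through N9. On the right stands one molecule as well, an alkene in which C7 carries the former H1 and C1 carries the one further hydrogen. C1-C7, drawn single on the left, rises to a double bond on the right. The ethoxy oxygen and N9 are drawn on the same side of that double bond.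

Throughout this class one molecule becomes another; a single level serves throughout, B3LYP-D3(BJ)/def2-SVP in the gas phase, for geometries and harmonic frequencies too; both reaction energies are taken between the reactant and the product, each at its lowest located minimum, the reactant side's energy being taken off the product side's. This step's reaction energy is -32.8 kcal/mol in electronic energy and -32.0 kcal/mol with zero-point energy: a correction of +0.8 kcal/mol. With the count of molecules unchanged no vibration is won from free motion or lost to it; each vibration holds zero-point energy even at absolute zero, and the correction comes from how stiff the vibrations are on either side. For the 14,077 computed steps of whatever class in which one molecule becomes another, the largest with 26 non-hydrogen atoms, the corrections have their median at 0.0 kcal/mol; -0.9 kcal/mol to +1.8 kcal/mol holds four in five; where no class is known, nothing is added to the electronic reaction energy; keep a margin of 1.8 kcal/mol. Set apart as this class, 117 counted steps show a median correction of +1.6 kcal/mol, with +0.8 kcal/mol to +2.0 kcal/mol for four in five; the step told here stands at the lower end of that range. To estimate the reaction energy with zero-point energy of a further step of this class, add 1.6 kcal/mol to its electronic reaction energy and allow 0.8 kcal/mol, as far as that range reaches from the median; the margins told here describe the correction's spread, not the reaction energy's accuracy. On this step the coarser rule adds nothing: -32.8 kcal/mol against -32.0 kcal/mol computed, 0.8 kcal/mol apart, inside the coarser rule's margin of 1.8 kcal/mol. The class's rule yields -32.8 kcal/mol plus 1.6 kcal/mol, that is -31.2 kcal/mol, and leaves 0.8 kcal/mol to the computed -32.0 kcal/mol: inside the class's margin of 0.8 kcal/mol; the two estimates are equally close.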